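The reaction is drawn as `C(C)(C)(C)OC(C(N(c1c(cccc[c:6]1)=O)C[CH:4]=[CH2:7])=O)=O>>O=C(C(=O)OC(C)(C)C)N1c2c(=O)cccc[c:6]2[CH2:7][CH:4]C1`. The nitrogen atom of the reactant bears three groups: an allyl group, an oxalyl unit capped as its tert-butyl ester, and a seven-membered ring that also holds a ketone carbonyl group. The ring carbon bonded to the nitrogen has the carbonyl carbon on one side and C6 on the other. C6 is drawn without hydrogen and carries the unpaired electron. C7 is the terminal methylene carbon of the allyl group, and C4 is its inner carbon, linked to the nitrogen through a methylene group. Between the drawn structures, C7-C6 forms and C7-C4 becomes single, and the product shows the unpaired electron on C4. The product holds a new six-membered ring fused to the seven-membered ring. The reaction is a six-membered ring closure by an aryl radical onto an allyl group. How long are the two bonds at the saddle point, and what are their lengths on either side of it? The transition state has a C7-C6 length of 2.33 Å in the transition state and C7-C4 measuring 1.34 Å in the transition state. The reactant has C7-C4 measuring 1.32 Å at the path's start. The product has C7-C4 at 1.49 Å at the end of the path and C7-C6 measuring 1.52 Å at the product end of the path. How high is the barrier, and where does the step finish? For the energies, the zero is the minimum at the start of the path, with gas-phase electronic energy. The neural network potential OrbMol v2 produced energies and coordinates. The calculation places the step at a barrier of 4.9 kcal/mol. For the ring closure as a whole, the computed value is a reaction energy of -32.6 kcal/mol from one end of the path to the other. The path began from a single initial conformer. The potential imitates ωB97M-V with def2-TZVPD.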